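In `C/[N:8]=[C:1](C)/[CH:3]=[C:4](/C#N)[CH3:6]>>C[NH:8]/[C:1](C)=[CH:3]\[C:4](C#N)=[CH2:6]` the bond to make is H6-N8 and the bond to break is H6-C6. As drawn, from left to right, this step is a [1,5] sigmatropic shift of hydrogen from a methyl group, cis to the imine carbon and facing the lone pair of nitrogen, to the nitrogen of a 1-azadiene, giving a dienamine. The reactant has a double bond between N8 and C1 and another between C3 and C4, with C1 and C3 joined by a single bond. N8 carries a methyl group. C1 carries a methyl group too, C3 carries one hydrogen, and C4 carries the cyano group and the methyl carbon C6, whose three hydrogens include H6. In the product C1-N8 drops to a single bond, C3-C1 rises to a double bond, C4-C3 drops to a single bond and C6-C4 rises to a double bond. N8 now bears the former H6 and its methyl group, and C6 is a methylene end. Geometries from B3LYP-D3(BJ)/def2-SVP; on them electronic energies in the gas phase, barriers from the reactant at its lowest located minimum. This step's barrier is 27.1 kcal/mol at M06-2X/def2-TZVP and 27.7 kcal/mol at ωB97M-V/def2-TZVP: it moves by +0.6 kcal/mol. For that change the class's median is +0.5 kcal/mol over 193 steps computed alike; eight of ten lie between +0.2 kcal/mol and +0.8 kcal/mol; this step lies inside that span. Take the barrier at M06-2X/def2-TZVP of a next step computed alike and add the median of its class; the barrier at ωB97M-V/def2-TZVP should lie within 0.3 kcal/mol of that: it held in eight of ten or more of these steps. With no median added, this step's two barriers, 27.1 kcal/mol and 27.7 kcal/mol, are 0.6 kcal/mol apart; with the median added the sum reads 27.6 kcal/mol and misses by 0.1 kcal/mol: within the allowance. This step is itself among the 193 steps counted.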